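In `c1ccc([C:3]#[N+:8][S-:2])cc1.O=C[CH:7]=[CH2:6]>>O=C[C@@H:7]1[S:2][N:8]=[C:3](c2ccccc2)[CH2:6]1`, C3 carries a phenyl ring and C7 carries an aldehyde group, while C6 is a methylene end that bears only hydrogens. N8 stands between C3 and S2, with the formal positive charge on N8 and the formal negative charge on S2.

As drawn, from left to right, this step is a 1,3-dipolar cycloaddition of a nitrile sulfide to an alkene. Partner A is `[S-:2][N+:8]#[C:3]c1ccccc1`, which bears S2, C3 and N8, and partner B is `[CH2:6]=[CH:7]C=O`, which bears C6 and C7.

The product as drawn holds a five-membered ring. C3-C6 forms and S2-C7 forms, and these two new bonds close the ring. C3-N8 drops to a double bond, and C6-C7 drops to a single bond.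

Charges are IAO charges and bond orders are Wiberg bond orders in the IAO basis, at B3LYP-D3(BJ)/def2-SVP. How long are the two new bonds at the saddle point, and how far has each one come? The saddle point has a single imaginary frequency of 295i cm-1, and its structure shows 2.25 Å for C3-C6 and 2.83 Å for S2-C7 at the transition state. The product structure has C3-C6 at 1.52 Å at the product end of the path and S2-C7 at 1.87 Å. In bond order, the bond order of S2-C7 at the transition state, 0.18, is smaller than that of C3-C6, 0.28. C3-C6 has covered 28% of the way to its product bond order at the transition state, and S2-C7 has covered 19% of the way to its product bond order.

What has become of the drawn triple bond and the drawn double bond at this point? The saddle point has a C3-N8 bond order of 2.13 and a C6-C7 bond order of 1.63.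

Where between reactant and product does this structure lie? On average the two forming bonds stand at 23% of their change in bond order, and this is an early transition state.

Does the path pass through any stop on its way, or do the bonds change in a single stretch? In this calculation, along the path the bonds change in one stage.

Does electron density shift between the two reacting ends? On the sulfur end, the path starts with S2 with a charge of -0.09 e at the reactant end of the path and reaches S2 with a charge of 0.07 e at the transition state. On the methylene end, it starts with C6 with a charge of -0.23 e at the reactant end of the path and reaches C6 with a charge of -0.28 e at the transition state.

Now the energies: here the level is ωB97M-V/def2-TZVP//B3LYP-D3(BJ)/def2-SVP in the gas phase, energies are told in electronic energy and a barrier is measured from the complex of the two partners, save where something else is named. What does it cost to bend each partner into shape? For this question, the electronic distortion energy of partner A at B3LYP-D3(BJ)/def2-SVP in the gas phase, 11.5 kcal/mol, is larger than that of partner B, 4.2 kcal/mol. Once bent, the two partners meet with an electronic interaction energy of -15.2 kcal/mol between the two distorted partners at the transition state at B3LYP-D3(BJ)/def2-SVP in the gas phase.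

How high is the climb from the complex? The calculation puts it at a 12.7 kcal/mol barrier above the complex of the two partners, in electronic energy at ωB97M-V/def2-TZVP//B3LYP-D3(BJ)/def2-SVP in the gas phase.

And where does the step end? Its end lies at a -43.7 kcal/mol reaction energy between the minima at the two ends of the path, in electronic energy at ωB97M-V/def2-TZVP//B3LYP-D3(BJ)/def2-SVP in the gas phase.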